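Look with me at the left side of this reaction and at what sits on its reacting atoms: `Fc1ccc(-c2c[c:11]([O:6][CH2:10][CH:1]=[CH2:3])[cH:7][cH:5][cH:4]2)cc1>>Fc1ccc(C2=C[C:11](=[O:6])[C@H:7]([CH2:3][CH:1]=[CH2:10])[CH:5]=[CH:4]2)cc1`. C11 is a carbon of a benzene ring, and it carries O6. O6 carries an allyl group, in which C10 is the methylene on oxygen, C1 the inner carbon and C3 the terminal methylene. Next to C11 stands C7, a ring carbon with a hydrogen on it, and C5 and C4 continue the ring from C7, each with its hydrogen. And where is the fluorophenyl group? It stands on the unlabelled ring carbon bonded to C4, directly opposite C7 in the ring. One unlabelled ring carbon with its hydrogen separates that position from C11.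

Now you turn to the right side. What has happened to the allyl group? It has left O6 and stands on C7, attached through C3, and C10 is now the terminal methylene of its double bond. C7 carries that group and a hydrogen, and O6 is the carbonyl oxygen on C11. The six-membered ring is now a cyclohexadienone, with the fluorophenyl group still on the same ring carbon.

Which bonds must change? C7-C3 forms and O6-C10 breaks. C11-O6 rises to a double bond. In the allyl chain, C10-C1 rises to a double bond and C1-C3 drops to a single bond. In the ring, C7-C11 drops to a single bond, C7-C5 drops to a single bond and C5-C4 rises to a double bond. What shape do the reacting atoms take at the saddle point? C7, C11, O6, C10, C1 and C3 form a six-membered ring with the shape of a boat, and C5 and C4 stand outside it.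

No structure was relaxed in a solvent: each number there rests on single points at the gas-phase geometries and is set against the gas phase; energies are electronic, at B3LYP-D3(BJ)/def2-SVP, the barrier counted from the minimum at the reactant end of the path; 0.5 kcal/mol or less counts as about the same. For this step the calculation finds a barrier of 37.4 kcal/mol in the gas phase. For acetonitrile, the conductor-like model lowers the barrier by 2.1 kcal/mol; SMD lowers it by 1.5 kcal/mol. For toluene, the conductor-like model lowers the barrier by 1.1 kcal/mol; SMD lowers it by 0.8 kcal/mol. Acetonitrile leaves the barrier 1.0 kcal/mol below where toluene leaves it, both in the conductor-like model. By charge is meant the IAO charge. The labelled atoms are O6, the allyl carbons C10, C1 and C3, and the ring carbons C11, C7, C5 and C4; at them C7-C3 forms, O6-C10 breaks, C11-O6, C10-C1 and C5-C4 each rise to a double bond, and C7-C11, C1-C3 and C7-C5 each drop to a single bond. Signs aside, the labelled atoms bear 0.21 e more charge at the transition state than at the reactant end of the path. Of every 100 steps computed alike whose labelled atoms bear over 0.10 e more charge, signs aside, at the transition state, acetonitrile in the conductor-like model lowers the barrier in 64, leaves it about the same in 21 and raises it in 15: this step is one of the 64 with the lower barrier; in SMD acetonitrile lowers this step's barrier.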